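Which bonds change in the step drawn below, how is the barrier of that step corrected, and what margin does this leave for a further reaction of its class?

The structures show two groups on the reacting atoms in `C[C:9](=[O:5])[N-:4][N+:2]#[C:7]c1ccc([N+](=O)[O-])cc1>>C[c:9]1[o:5][c:7](-c2ccc([N+](=O)[O-])cc2)[n:2][n:4]1`: an acetyl group on N4, with C9 as its carbonyl carbon and O5 as its carbonyl oxygen, and on C7 a phenyl ring that carries a nitro group in the para position.

The step drawn here, read from left to right, is a ring closure of an N-acyl nitrile imine to a 1,3,4-oxadiazole.

The five reacting atoms are linked in one open chain: O5 to C9, C9 to N4, N4 to N2, and N2 to C7. C9 carries a methyl group, a double bond to O5 and a single bond to N4. N4 bears a formal negative charge. N2 has a formal positive charge and a triple bond to C7. C7 has the aryl ring as its one other substituent. The nitro group has its own pair of formal charges and stands apart from the bonds that change.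

The ends of the chain are O5 and C7, so a bond between them closes a ring. That bond, C7-O5, is the one bond that forms in this step. Three other bonds keep their atoms and change in order. C9-O5 drops to a single bond. N4-C9 rises to a double bond. The triple bond C7-N2 becomes a double bond. The two nitrogens stay joined by a single bond.

The product `C[c:9]1[n:4][n:2][c:7](-c2ccc([N+](=O)[O-])cc2)[o:5]1` has a five-membered ring of one oxygen, two nitrogens and two carbons. In it, O5 bears two carbons, C9 keeps the methyl group, C7 keeps the aryl ring, and N2 and N4 have no formal charge.

B3LYP-D3(BJ)/def2-SVP for energies, geometries and harmonic frequencies alike, an ideal gas at 298.15 K and 1 atm; in this class one molecule passes through the saddle point, and barriers count from the reactant at its lowest located minimum.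

A Gibbs free energy of activation adds to the electronic barrier the changes in zero-point energy, thermal enthalpy and, times minus the temperature, entropy.

The barrier goes from 5.8 kcal/mol in electronic energy to 7.1 kcal/mol in free energy: by +1.3 kcal/mol.

By itself the entropy term is +2.2 kcal/mol: on one molecule's way to the saddle point, translation and nearly all rotation stay as they were.

In the 97 reactions counted for this class the median correction is +0.8 kcal/mol, four in five from +0.4 kcal/mol to +1.4 kcal/mol; here it lies inside that range.

Adding 0.8 kcal/mol to the electronic barrier of each of these reactions gave the one in free energy to within 0.6 kcal/mol in at least four cases in five: the margin to keep.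

5.8 kcal/mol plus 0.8 kcal/mol makes 6.6 kcal/mol; computed: 7.1 kcal/mol; the gap, 0.5 kcal/mol, lies inside the margin.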